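What bonds change in `CCC[C@H:7]([CH3:3])[S@:9](C)=[O:6]>>CCC[CH:7]=[CH2:3].C[S:9][OH:6]`, and what does the calculation give for the barrier of this step and for a next step of its class? H3-O6 has to form, H3-C3 and C7-S9 have to break, C3-C7 rises to a double bond, and S9-O6 drops to a single bond. As drawn, from left to right, this step is a sulfoxide syn elimination. The reactant `CCC[C@H:7]([CH3:3])[S@:9](C)=[O:6]` is a single neutral molecule. S9 is a sulfur atom with three partners: O6, drawn with a double bond, a methyl group, and C7. C7 is a secondary carbon: it bears one hydrogen, a propyl chain, the methyl carbon C3, and S9. Both C7 and S9 are drawn as stereocentres. C3 bears three hydrogens, and H3 is the one among them that moves. Read along the skeleton, H3, C3, C7, S9 and O6 are joined in that sequence, so the hydrogen that leaves carbon and the oxygen that takes it up stand at the two ends of one chain of atoms. The propyl chain on C7 and the methyl group on S9 hold none of the bonds that change. One molecule gives two: `[CH2:3]=[CH:7]CCC`, in which C3 is now a terminal methylene joined by the new double bond to C7, which bears the propyl chain and one hydrogen; and `C[S:9][OH:6]`, in which S9 bears the methyl group and O6, and O6 bears the former H3 through the new bond. Geometries from B3LYP-D3(BJ)/def2-SVP; on them electronic energies in the gas phase, barriers from the reactant at its lowest located minimum. +6.7 kcal/mol: by so much this step's barrier moves from B3LYP-D3(BJ)/def2-SVP, 23.2 kcal/mol, to B3LYP-D3(BJ)/def2-TZVP, 29.9 kcal/mol. The class's own record, 48 steps computed alike: a median move of +6.5 kcal/mol, eight of ten from +5.8 kcal/mol to +7.3 kcal/mol: this step lies inside that span. A next step of this class computed alike: its barrier at B3LYP-D3(BJ)/def2-SVP plus the class's median, give or take 0.8 kcal/mol, is what to expect at B3LYP-D3(BJ)/def2-TZVP: it held in eight of ten or more of these steps. This step's own sum, 29.7 kcal/mol, misses its barrier at B3LYP-D3(BJ)/def2-TZVP by 0.2 kcal/mol: within the allowance; with nothing added the two barriers lie 6.7 kcal/mol apart; this step is itself among the 48 steps counted.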